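In `c1cc(C2OCCO2)[c:4]([N:3]=[N+:1]=[N-:5])[n:2]c1` the azide group sits on C4, a carbon of the six-membered ring. C4 has two ring neighbours of different kinds: on one side the ring nitrogen N2, on the other an unlabelled ring carbon that carries the dioxolane ring through the carbon between its two oxygens. The azide chain runs from C4 through N3 and N1 to N5. N1, in the middle of the chain, bears a formal positive charge, and N5, at its end, bears a formal negative charge. N2 carries no substituent and no hydrogen. The atoms N2 and N5 are thus the two ends of an open path N2, C4, N3, N1, N5, and a bond between them closes that path on itself. The drawn product shows this closure: `c1cc(C2OCCO2)[c:4]2[n:3][n:1][n:5][n:2]2c1`. In it N2-N5 is the new bond. Neither N3 nor N1 gains a new neighbour: each keeps the atoms it has as drawn. The new ring of the product holds five atoms, four of them nitrogen, and is fused to a six-membered ring. Reactant and product are isomers: one molecule enters, one leaves, no atom is gained or lost, and no hydrogen changes its place. The dioxolane ring stands outside the new ring and keeps every bond it has as drawn. How high is the barrier to this closure?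

No structure was relaxed in a solvent: each number there rests on single points at the gas-phase geometries and is set against the gas phase; energies are electronic, at B3LYP-D3(BJ)/def2-SVP, the barrier counted from the minimum at the reactant end of the path; 0.5 kcal/mol or less counts as about the same. For the closure at N2-N5 the calculation gives a barrier of 20.1 kcal/mol in the gas phase. Acetonitrile lowers the barrier by 1.2 kcal/mol in the conductor-like model and lowers it by 1.9 kcal/mol in SMD. Toluene lowers the barrier by 0.6 kcal/mol in the conductor-like model and lowers it by 1.2 kcal/mol in SMD. In the conductor-like model the barrier comes out 0.6 kcal/mol lower in acetonitrile than in toluene. Charges are IAO charges. The labelled atoms are the ring nitrogen N2, the ring carbon C4 and the three azide nitrogens N3, N1 and N5; at them N2-N5 forms, C4-N3 gains double-bond character and N1-N5 changes its bond order. Signs aside, the labelled atoms bear 0.36 e less charge at the transition state than at the reactant end of the path. In every 100 steps computed alike whose labelled atoms bear over 0.10 e less charge, signs aside, at the transition state, acetonitrile in the conductor-like model lowers the barrier in 31, raises it in 33 and leaves it about the same in 36: this step belongs to the 31 with the lower barrier; in SMD acetonitrile lowers this step's barrier.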